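`CCO[C:6]1=[C:2](Cl)[CH2:3][S:7](=O)(=O)[CH2:1]1`

An ethoxy group sits on C6 and a chlorine sits on C2, and these two carbons carry the double bond of the ring. The next carbons round the ring are plain methylenes: C1 is joined to C6, and C3 is joined to C2. Both methylenes are bonded to S7, a sulfur that carries two oxygens. The starting material is a five-membered ring. So each carbon next to the sulfur has one of the substituted alkene carbons as its other ring neighbour, and the ethoxy group and the chlorine sit one bond away from the carbons that must let go of S7.

The reaction as drawn is `CCO[C:6]1=[C:2](Cl)[CH2:3][S:7](=O)(=O)[CH2:1]1>>CCO[C:6]([C:2](Cl)=[CH2:3])=[CH2:1].O=[S:7]=O`. As drawn, from left to right, this step is a cheletropic loss of sulfur dioxide from a 3-sulfolene to a diene.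

Read the change off the drawing. C3-S7 breaks and C1-S7 breaks, and the sulfur leaves with both of its oxygens. C3-C2 rises to a double bond and C6-C1 rises to a double bond, while C2-C6 drops to a single bond. No new connection is made between atoms that were apart. The chain of four carbons stays connected, with the ethoxy group still on C6 and the chlorine still on C2, and the methylenes C1 and C3 become its two outer ends.

The forecaster reasoned that the leaving sulfur should pull electron density toward itself. Whichever carbon-sulfur bond stretched first would then leave positive character on its carbon, spread over an allyl-type array. With C3-S7 stretching first, that charge should reach C3, C2 and C6, and the ethoxy oxygen on C6 should help with its lone pairs. With C1-S7 stretching first, C6 would sit in the middle of the array and should help far less. The forecaster concluded that C3-S7 should run ahead of C1-S7. It reasoned that both bonds would still go in a single concerted event, through one transition state. The forecaster thought the ethoxy group should shave a little off the barrier, and that the chlorine should do little. The forecaster pictured the transition state roughly midway between reactant and products.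

Now for the path itself, and two conventions for what comes next. For the energies, barriers are counted from the minimum at the reactant end of the path; unless something else is named they are given in electronic energy, in the gas phase, at B3LYP-D3(BJ)/def2-SVP. For the bonds, charges are IAO charges and bond orders are Wiberg bond orders in the IAO basis.

The two carbon-sulfur bonds are the ones to watch. What do they look like on the climb? At 26% of the stretch of the path in which the bonds change the electronic energy at B3LYP-D3(BJ)/def2-SVP in the gas phase is 14.1 kcal/mol above the minimum at the reactant end of the path, with C3-S7 at 2.16 Å (bond order 0.52), C1-S7 at 1.93 Å (0.65).

Where along the way is the top of the climb? The transition state comes at 46% of the stretch of the path in which the bonds change. On the place of that structure: the blind forecast that the transition state would be central holds: judged by how far the bond changes have come, the transition state is central.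

How high is the top? The calculation gives a 17.9 kcal/mol barrier in electronic energy above the minimum at the reactant end of the path at B3LYP-D3(BJ)/def2-SVP in the gas phase. Beside it stands a 32.3 kcal/mol barrier in electronic energy above the minimum at the reactant end of the path at ωB97M-V/def2-TZVP//B3LYP-D3(BJ)/def2-SVP in the gas phase. The blind forecast of 31.0 kcal/mol for the barrier in electronic energy above the minimum at the reactant end of the path at B3LYP-D3(BJ)/def2-SVP in the gas phase came out 13.1 kcal/mol too high.

Next, set the two carbon-sulfur bonds against each other. At the transition state, C3-S7 is further along than C1-S7. Taking each bond over the whole stretch, C3-S7 reaches half of its change at 40% of the stretch of the path in which the bonds change, and C1-S7 reaches half of its change at 57% of that stretch. As for the sequence, the blind forecast that C3-S7 would change before C1-S7 along the path has the numbers leaning in its favour: they put C3-S7 ahead, though not by enough on every measure for a firm call. The forecast that the path would run in one stage holds: the path has a single stage.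

On the far side of the top, what remains of the two carbon-sulfur bonds? At 74% of the stretch of the path in which the bonds change the electronic energy at B3LYP-D3(BJ)/def2-SVP in the gas phase is 12.0 kcal/mol above the minimum at the reactant end of the path, with C3-S7 at 2.72 Å (bond order 0.09), C1-S7 at 2.35 Å (0.26).

The point at 74% of that stretch is not the path's end: its energy stands 14.6 kcal/mol above the minimum at the product end of the path. The step as a whole has a reaction energy in electronic energy between the minima at the two ends of the path at B3LYP-D3(BJ)/def2-SVP in the gas phase that comes to -2.6 kcal/mol. On the same geometries the more reliable ωB97M-V/def2-TZVP gives this step a reaction energy of +11.2 kcal/mol. In electronic energy the step is therefore uphill, not downhill.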